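`C=CC[N:3]=[N+:9]=[N-:7].C[C:8](C1CCC1)=[CH2:1]`

The ring to keep in mind has five atoms, N3, N9, N7, C8 and C1, and it is where the bonds change. The step as drawn is `C=CC[N:3]=[N+:9]=[N-:7].C[C:8](C1CCC1)=[CH2:1]>>C=CC[N:3]1[N:9]=[N:7][C@@:8](C)(C2CCC2)[CH2:1]1`. As drawn, from left to right, this step is a 1,3-dipolar cycloaddition of an azide to an alkene.

On the left stands `C=CC[N:3]=[N+:9]=[N-:7]`. Its chain of three nitrogens runs N3, N9, N7: N3 carries the carbon chain, N9 has the formal plus charge and N7 the formal minus charge. The other partner is `[CH2:1]=[C:8](C)C1CCC1`. Its double bond joins C8 and C1: C1 is a bare methylene end, while C8 carries a methyl group and the cyclobutyl ring.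

The product holds a ring of five atoms. Going round it: N3 is bonded to N9, N9 to N7, N7 to C8, C8 to C1 and C1 back to N3. Two bonds form: N3-C1 and N7-C8. So N7 goes onto the substituted carbon and N3 onto the methylene end. N3-N9 drops to a single bond, and C1-C8 drops to a single bond too. N3 ends up with three single bonds: to its carbon chain, to N9 and to C1. C8 ends up with four single bonds. The carbon-carbon double bond in the chain on N3 is drawn alike on both sides of the arrow. No atom leaves; both sides hold the same atoms.

Now the numbers, and the conventions for them. Energies first: unless something else is named, an energy here is an electronic energy at B3LYP-D3(BJ)/def2-SVP in the gas phase and a barrier is counted from the complex of the two partners. Also, bond orders are Wiberg bond orders in the IAO basis.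

The pairs to watch are N3 with C1 and N7 with C8. How far apart do they stand on the climb? 25% into the stretch of the path in which the bonds change, the electronic energy at B3LYP-D3(BJ)/def2-SVP in the gas phase stands at 16.7 kcal/mol above the complex of the two partners; N3-C1 is 2.33 Å long (bond order 0.15), N7-C8 is 2.38 Å long (0.15).

Where does the transition state lie? The transition state comes at 43% of the stretch of the path in which the bonds change.

How high does it stand? This step has a barrier that comes to 19.3 kcal/mol above the complex of the two partners, in electronic energy at B3LYP-D3(BJ)/def2-SVP in the gas phase. Beside it stands a barrier that comes to 24.8 kcal/mol above the complex of the two partners, in electronic energy at ωB97M-V/def2-TZVP//B3LYP-D3(BJ)/def2-SVP in the gas phase.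

Is that transition state early or late? At the transition state the two forming bonds stand, on average, at 34% of their change in bond order; under 40% counts as early and over 60% as late, so it is early; the per cent of the stretch measures something else, the place on the way.

The path has a single stage.

What do N3-C1 and N7-C8 look like on the way down? 98% into the stretch of the path in which the bonds change, the electronic energy at B3LYP-D3(BJ)/def2-SVP in the gas phase stands at 13.3 kcal/mol below the complex of the two partners; N3-C1 is 1.57 Å long (bond order 0.92), N7-C8 is 1.61 Å long (0.89). From the point at 98% of that stretch the energy has 11.2 kcal/mol yet to fall to the minimum at the product end of the path. For the step as a whole the calculation finds a reaction energy of -24.5 kcal/mol between the minima at the two ends of the path, in electronic energy at B3LYP-D3(BJ)/def2-SVP in the gas phase.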